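This discussion concerns one step and one forecast. The forecaster could see the structures, the bonds that change, the level, the medium and what was asked. It could see no barrier, no bond length and no other number from the calculation.

The step as drawn is `c1(c([c:4]([O-:6])ncc1C)[N+]([O-])=O)Sc1sc2ccccc2n1.C[CH2:9][Br:5]>>c1c(c(Sc2nc3c(cccc3)s2)c([N+](=O)[O-])[c:4](n1)[O:6][CH2:9]C)C.[Br-:5]`.

The step is a displacement of halide from an alkyl halide by an aryloxide.

The substrate is built on a six-membered pyridine ring. That ring carries a methyl group, a nitro group and a sulfur atom tied to a benzothiazole unit. O6 carries the formal negative charge and is bonded to C4, which is bonded to the ring nitrogen. In the bromoethane, C9 is the methylene carbon, bonded to Br5. Between the two sides O6-C9 forms and C9-Br5 breaks, with bromide as the second product.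

The forecaster reasoned that the charge on O6 would be shared with the ring nitrogen and the nitro group. It reasoned that such an anion should be a poorer nucleophile than a simple phenoxide. The forecaster expected a barrier above that of simple aryloxides attacking a primary bromide. It thought the methyl group on C9 should add a small penalty. The forecaster assumed that going to a tighter transition state would cost a little more free energy. For the geometry, the forecaster judged that a weak nucleophile and a modest driving force should give a somewhat late transition state. It expected C9-Br5 to be clearly stretched beyond its length in the reactant. It also expected O6-C9 to stand well above its final length.

Both energies and geometries were taken from the neural network potential OrbMol v2.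

Energies are gas-phase free energy (low modes after Grimme, 1 atm and 298 K), counted from the complex of both partners, if nothing else is said.

The calculation gives this step a barrier of 18.1 kcal/mol. The path started from one initial conformer.

The blind guess of 19.0 kcal/mol for the barrier ended up 0.9 kcal/mol too high.

The geometry comes next, and with it the bond orders: GFN2-xTB gave charges and Wiberg bond orders.

The optimised structure has O6-C9-Br5 at 168° at the saddle. The link between the oxygen and the ring appears with a bond order of 1.41 for C4-O6 at the transition state.

The bond to bromine gives C9-Br5 measuring 1.98 Å at the reactant end and C9-Br5 measuring 2.50 Å at the transition state.

The forecast of 2.38 Å for C9-Br5 lay 0.12 Å too short.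

Beside that length stands a bond order of 0.52 for C9-Br5.

On the oxygen side, the new bond gives O6-C9 at 1.47 Å at the product end of the path. The computed saddle point has a bond order of 0.30 for O6-C9 at the saddle point and O6-C9 measuring 2.03 Å in the transition structure.

The guess of 1.97 Å for O6-C9 lay 0.06 Å too short. The potential imitates ωB97M-V/def2-TZVPD.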